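`C[C:4]([CH3:1])=[C:5](C)[N-:9][N+:10]#[C:8]c1ccc(Cl)cc1`

A para-chlorophenyl ring sits on the nitrile carbon C8, which carries no hydrogen. The reacting methyl group, C1 with its hydrogen H1, sits on the vinyl carbon C4, and a second methyl group shares that carbon. C5, the other vinyl carbon, has a methyl group of its own and is bonded to N9. N9 bears the formal negative charge, and N10, between N9 and C8, bears the formal positive charge.

The step as drawn is `C[C:4]([CH3:1])=[C:5](C)[N-:9][N+:10]#[C:8]c1ccc(Cl)cc1>>C[C:4](=[CH2:1])/[C:5](C)=[N:9]\[N:10]=[CH:8]\c1ccc(Cl)cc1`.

The step drawn here, read from left to right, is a [1,6] shift of hydrogen from a methyl group, cis to the dipole on the far carbon of the vinyl group, to the nitrile carbon of an N-vinyl nitrile imine, giving an azine.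

This shift is one of two rival steps of this nitrile imine, and this calculation does not show it to beat the other, ring closure to a 4H-pyrazole.

The left-hand molecule is neutral overall, with its two opposite charges on neighbouring nitrogens. The right-hand molecule is an azine with no formal charges anywhere: a carbon-nitrogen double bond at each end of the nitrogen pair, and an isopropenyl group on C5. The new bond on the product side is H1-C8, and the bond that is gone is H1-C1. C8 carries the former H1 on the product side, next to its aryl ring, and C1 has become a methylene end. C1-C4 rises to a double bond. C4-C5 drops to a single bond. C5-N9 rises to a double bond. N10-C8, drawn as a triple bond on the left, is drawn as a double bond on the right.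

Both reaction energies are taken between the reactant and the product, each at its lowest located minimum, the reactant side's energy being taken off the product side's; throughout this class one molecule becomes another; the geometries, the harmonic frequencies and the energies all come from one level, B3LYP-D3(BJ)/def2-SVP in the gas phase; 298.15 K, every species an ideal gas at 1 atm; the entropy term means minus the temperature times the entropy of the product side less that of the reactant side, so lost entropy shows as a plus. In electronic energy the reaction energy is -21.7 kcal/mol, in free energy -19.1 kcal/mol: this step's correction comes to +2.6 kcal/mol. Zero-point energy and thermal enthalpy give +0.2 kcal/mol of the correction, the entropy term +2.4 kcal/mol. Whatever the class, over 17,607 computed steps in which one molecule becomes another, the largest with 26 non-hydrogen atoms, the median correction is +0.1 kcal/mol, four in five from -1.6 kcal/mol to +3.1 kcal/mol; where no class is known, the rule by the count of molecules adds nothing to the electronic reaction energy; keep a margin of 3.0 kcal/mol. For the 99 steps counted in this class alone the correction has a median of +1.4 kcal/mol and spans +0.6 kcal/mol to +2.5 kcal/mol in four cases of five; this step's own correction lies over that range. To estimate the reaction energy in free energy of a further step of this class, add 1.4 kcal/mol to its electronic reaction energy and allow a margin of 1.1 kcal/mol, which is that range's greatest distance from the median and holds at least four in five of the counted corrections; such a margin covers the correction alone and says nothing of how accurate either reaction energy is; a class whose margin is over half of its median (1.1 kcal/mol on 1.4 kcal/mol) settles the correction's sign in four cases of five and leaves its size between +0.6 kcal/mol and +2.5 kcal/mol: the sign carries over, the amount does not. Here the rule by the count of molecules leaves -21.7 kcal/mol as it stands, and the calculation gives -19.1 kcal/mol: a gap of 2.6 kcal/mol, inside that rule's margin of 3.0 kcal/mol. The class's rule, worked likewise: -21.7 kcal/mol plus 1.4 kcal/mol gives -20.3 kcal/mol, and that lies 1.2 kcal/mol from the computed -19.1 kcal/mol, outside the class's margin of 1.1 kcal/mol; the nearer estimate is the class's. This step's electronic reaction energy is better taken from ωB97M-V/def2-TZVP, which on the same geometries gives -30.1 kcal/mol.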